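The starting material `[NH2:9][NH:3][NH:4][C:6](=O)O` is a chain of three nitrogens with a carbamic acid carbon at one end. C6 carries a carbonyl oxygen and a hydroxyl group and is bonded to N4. N4 is bonded to N3, and N3 to the terminal amino nitrogen N9. The products are `[NH2:9][C:6](=O)O` and `[H]/[N:4]=[N:3]\[H]`. To get there, C6-N9 forms, N4-C6 breaks and N3-N9 breaks, and the two middle nitrogens leave as a pair while N3-N4 rises to a double bond. The reacting atoms C6, N4, N3 and N9 form a ring of four atoms at the transition state.

From the structures alone, the forecaster reasoned that the lone pair on N9 would attack the carbonyl carbon. It reasoned that the small ring would cost energy and that C6 should be a poor partner for attack, since the hydroxyl oxygen and the attached nitrogen were thought to feed electrons into it. The forecaster expected the barrier to be set by these two handicaps. It pictured the motion like an amine adding to a carbonyl group, so that the new bond to N9 would be built up before the chain would fall apart. The forecaster concluded that C6-N9 would change before N3-N9 and that the path would run in two stages, an addition followed by a fragmentation. It judged that the transition state should sit in the middle of the path.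

Now to the calculation, and some conventions before any figure: barriers are counted from the minimum at the reactant end of the path; unless something else is named they are given in electronic energy, in the gas phase, at B3LYP-D3(BJ)/def2-SVP. For the bonds, the charges are IAO charges and the bond orders are of Wiberg's kind, in the IAO basis.

The place to look is the top of the path, where all three ring bonds can be inspected side by side: at 54% of the stretch of the path in which the bonds change the electronic energy at B3LYP-D3(BJ)/def2-SVP in the gas phase is 67.8 kcal/mol above the minimum at the reactant end of the path, with C6-N9 at 1.67 Å (bond order 0.67), N4-C6 at 1.74 Å (0.56), N3-N9 at 1.83 Å (0.60). The height of that point is the number a chemist wants, and the computed path shows a barrier of 67.8 kcal/mol in electronic energy above the minimum at the reactant end of the path at B3LYP-D3(BJ)/def2-SVP in the gas phase. A single-point check on the same geometry returns a barrier of 69.1 kcal/mol in electronic energy above the minimum at the reactant end of the path at ωB97M-V/def2-TZVP//B3LYP-D3(BJ)/def2-SVP in the gas phase. On the height, the blind forecast of 40.0 kcal/mol for the barrier in electronic energy above the minimum at the reactant end of the path at B3LYP-D3(BJ)/def2-SVP in the gas phase lies 27.8 kcal/mol under the calculated value.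

Where does the top lie along the way? The blind forecast that the transition state would be central holds: judged by how far the bond changes have come, the transition state is central.

Do the bonds change one after the other? Each has its own midpoint: C6-N9 reaches half of its change at 45% of the stretch of the path in which the bonds change, N4-C6 reaches half of its change at 56% of that stretch, and N3-N9 reaches half of its change at 58% of that stretch. At the top itself, C6-N9 is further along than N3-N9 at the transition state. As for the sequence, the blind forecast that C6-N9 would change before N3-N9 along the path has the numbers leaning for it: they put C6-N9 ahead, though not by enough on every measure for a firm call. Regarding the shape of the path, the forecast that the path would run in two stages does not hold: the path runs in one stage.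

What remains is the product end, where the question is how the carbamic acid and the diazene stand relative to each other once the old bonds to N4 and N3 have been given up: at 100% of the stretch of the path in which the bonds change the electronic energy at B3LYP-D3(BJ)/def2-SVP in the gas phase is 30.1 kcal/mol above the minimum at the reactant end of the path, with C6-N9 at 1.43 Å (bond order 1.05), N4-C6 at 2.24 Å (0.06), N3-N9 at 2.25 Å (0.06).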